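`C[C:9]#[N+:6][CH-:1]/[CH:5]=[C:10](/c1ccccc1)[CH3:3]`

As drawn, C3 is a methyl carbon on C10, which also bears a phenyl ring, and C9 bears a second methyl group: `C[C:9]#[N+:6][CH-:1]/[CH:5]=[C:10](/c1ccccc1)[CH3:3]>>C/[CH:9]=[N:6]/[CH:1]=[CH:5]\[C:10](c1ccccc1)=[CH2:3]`. As drawn, from left to right, this step is a [1,6] shift of hydrogen from a methyl group, cis to the dipole on the far carbon of the vinyl group, to the nitrile carbon of a C-vinyl nitrile ylide, giving a 2-azatriene. The reactant `C[C:9]#[N+:6][CH-:1]/[CH:5]=[C:10](\[CH3:3])c1ccccc1` carries two formal charges, plus on N6 and minus on C1, and N6 is triply bonded to C9. Its vinyl group is made up of C5 and C10, which share a double bond. The product `[CH2:3]=[C:10](/[CH:5]=[CH:1]\[N:6]=[CH:9]\C)c1ccccc1` is an uncharged open chain of the same atoms, with three double bonds along the chain: nitrogen to C9, C1 to C5, and C10 to C3. Counting along C3, C10, C5, C1, N6 and C9 gives six atoms, with H3 bonded to one end in the reactant and to the other in the product. H3-C9 is the new bond, and H3-C3 is lost. C3-C10 rises to a double bond, and C3 becomes a methylene end. C5-C1 rises to a double bond, and C10-C5 drops to a single bond. The triple bond at the nitrile carbon appears as a double bond in the product, and both formal charges are gone. In the product, N6 and C10 stand cis across C5-C1. The two reaction energies told here are taken between the reactant and the product, each at its lowest located minimum, as the product side's energy less the reactant side's; throughout this class one molecule becomes another; the geometries, the harmonic frequencies and the energies all come from one level, B3LYP-D3(BJ)/def2-SVP in the gas phase; each species counts as an ideal gas at 1 atm, 298.15 K; what is called the entropy term is minus the temperature times the change of entropy: plus where entropy is lost, minus where it is gained. This step's reaction energy: -19.0 kcal/mol in electronic energy, -16.7 kcal/mol in free energy; the correction is +2.3 kcal/mol. The number of molecules stays the same, so translation and nearly all rotation carry over: the entropy term alone comes to +1.9 kcal/mol; the remaining +0.4 kcal/mol of the correction comes from zero-point energy and thermal enthalpy. Across all classes, over 17,607 computed steps in which one molecule becomes another (none larger than 26 non-hydrogen atoms), +0.1 kcal/mol is the median correction, and from -1.6 kcal/mol to +3.1 kcal/mol lie four in five; where no class is known, the rule by the count of molecules adds nothing to the electronic reaction energy; keep a margin of 3.0 kcal/mol. For the 166 steps counted in this class alone the correction has a median of +2.2 kcal/mol and spans +1.3 kcal/mol to +3.2 kcal/mol in four cases of five; the step told here stands inside that range. The class's rule gives a further step's reaction energy in free energy as its electronic reaction energy plus 2.2 kcal/mol, and its margin is 1.0 kcal/mol, and at least four in five of the counted corrections lie that near the median; neither margin says how accurate a reaction energy is at this level: each measures the spread of the correction. Worked on this step, the rule by the count of molecules keeps -19.0 kcal/mol; the calculation has -16.7 kcal/mol; the two lie 2.3 kcal/mol apart, inside the count's margin of 3.0 kcal/mol. Worked with the class's median, -19.0 kcal/mol plus 2.2 kcal/mol comes to -16.8 kcal/mol, which lies 0.1 kcal/mol from the computed -16.7 kcal/mol, inside the class's margin of 1.0 kcal/mol; on this step the class's rule is the closer of the two.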